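The bonds to be made and those to be reduced in order go by the atom labels of the reaction as drawn: `COC[N:9]=[N+:3]=[N-:1].COC[CH:2]=[CH2:4]>>COC[N:9]1[N:3]=[N:1][CH2:4][C@H:2]1COC`. The step drawn here, read from left to right, is a 1,3-dipolar cycloaddition of an azide to an alkene. Two bonds form, N9-C2 and N1-C4, and each of them joins one molecule to the other. The azide is methoxymethyl azide, `COC[N:9]=[N+:3]=[N-:1]`. It holds a chain of three nitrogen atoms, N9, N3 and N1. N9 is the end that carries the substituent, a methylene group bonded to the oxygen of a methoxy group. As drawn, N3 bears a formal positive charge and N1, the bare end of the chain, a formal negative charge; N9 is joined to N3 by a double bond, and N3 to N1 by another. The alkene is allyl methyl ether, `[CH2:4]=[CH:2]COC`. Its carbon-carbon double bond lies between C2 and C4. C4 is the terminal methylene end, with two hydrogens and no substituent, while C2 carries one hydrogen and a methoxymethyl group, as N9 does. N9 attaches to the substituted carbon C2, and N1 attaches to the unsubstituted carbon C4. N9-N3 drops to a single bond, and C2-C4 drops to a single bond. At the saddle point the reacting atoms N9, N3, N1, C4 and C2 form a ring of five atoms. What is new in the product is a five-membered ring of three nitrogens and two carbons, free of formal charges, with a double bond drawn between N3 and N1 and a stereocentre at C2, drawn in one configuration. Both barriers count from the separated molecules, at B3LYP-D3(BJ)/def2-SVP in the gas phase, with geometries and harmonic frequencies of that level; in this class two molecules meet at the saddle point. The energy that vibrations keep at absolute zero, the zero-point energy, differs between starting point and saddle point: that difference is added. This reaction's barrier: 13.0 kcal/mol in electronic energy, 14.3 kcal/mol with zero-point energy; the correction is +1.3 kcal/mol. Four in five of 470 counted reactions of the class show a correction from +0.9 kcal/mol to +1.4 kcal/mol, median +1.1 kcal/mol. Adding 1.1 kcal/mol to the electronic barrier of each of these reactions gave the one with zero-point energy to within 0.3 kcal/mol in at least four cases in five: the margin to keep. Here: 13.0 kcal/mol plus 1.1 kcal/mol makes 14.1 kcal/mol, against 14.3 kcal/mol computed: 0.2 kcal/mol apart, inside the margin. This step's electronic barrier is better taken from ωB97M-V/def2-TZVP, which on the same geometries gives 20.0 kcal/mol.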